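Question: for the shift of the allyl group in `C=C[CH2:9][C:2]([NH2:7])=[C:3]=N`, how high is the barrier, and by how much does that number move when the level of theory is changed?

Answer. Two bonds carry the step. C9-C3 forms and C9-C2 breaks. The labelled reaction is `C=C[CH2:9][C:2](=[C:3]=N)[NH2:7]>>[H]/N=[C:3](\[C-:2]=[NH2+:7])[CH2:9]C=C`. In the reactant `C=C[CH2:9][C:2](=[C:3]=N)[NH2:7]` the methylene carbon C9 of the allyl group is bonded to C2. C2 also holds the amino nitrogen N7 and is joined by a double bond to C3, and C3 carries a further double bond to the terminal nitrogen. In the product `[H]/N=[C:3](\[C-:2]=[NH2+:7])[CH2:9]C=C` C9 sits on C3, the neighbour of the atom it left. The drawing now shows C2 with a formal negative charge and N7 with a formal positive charge. Along with the migration, C2-N7 rises to a double bond and C2-C3 drops to a single bond. The vinyl end of the allyl group is drawn the same on both sides. At the saddle point the reacting atoms C9, C2 and C3 form a ring of three atoms, the migrating carbon bridging the two carbons between which it moves.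

What does it cost to bring C9 into that bridging position, and where does the product lie against the reactant? For the energies one convention applies: the level is B3LYP-D3(BJ)/def2-SVP in the gas phase and the energies are given in electronic energy, unless something else is named; a barrier is counted from the minimum at the reactant end of the path. The calculation gives a barrier of 46.3 kcal/mol in electronic energy above the minimum at the reactant end of the path at B3LYP-D3(BJ)/def2-SVP in the gas phase. For the whole step it gives a reaction energy of 16.2 kcal/mol in electronic energy between the minima at the two ends of the path at B3LYP-D3(BJ)/def2-SVP in the gas phase.

How does the number respond when the level changes? The other levels are single points on the optimised saddle point and the optimised minima on both sides of it. The starting question concerns the dispersion term alone, with functional and basis set kept: at B3LYP-D3(BJ)/def2-SVP, in electronic energy, the D3(BJ) dispersion term moves the barrier, counted from the minimum at the reactant end of the path, by 0.5 kcal/mol, which counts as about the same. Next comes another functional with another basis set: going from B3LYP-D3(BJ)/def2-SVP to M06-2X/def2-TZVP//B3LYP-D3(BJ)/def2-SVP, in electronic energy in the gas phase, raises the barrier, counted from the minimum at the reactant end of the path, by 1.6 kcal/mol. There the calculation gives a reaction energy of 17.7 kcal/mol in electronic energy between the minima at the two ends of the path at M06-2X/def2-TZVP//B3LYP-D3(BJ)/def2-SVP in the gas phase. The third functional keeps that second basis set: going from B3LYP-D3(BJ)/def2-SVP to ωB97M-V/def2-TZVP//B3LYP-D3(BJ)/def2-SVP, in electronic energy in the gas phase, raises the barrier, counted from the minimum at the reactant end of the path, by 2.3 kcal/mol. For the step as a whole the calculation then gives a reaction energy of 15.4 kcal/mol in electronic energy between the minima at the two ends of the path at ωB97M-V/def2-TZVP//B3LYP-D3(BJ)/def2-SVP in the gas phase. Set side by side for the answer, on the geometries optimised at B3LYP-D3(BJ)/def2-SVP, the saddle point's and those of the minima on both sides, the barrier in electronic energy above the minimum at the reactant end of the path in the gas phase comes to 46.8 kcal/mol at B3LYP/def2-SVP, 47.9 kcal/mol at M06-2X/def2-TZVP, 48.7 kcal/mol at ωB97M-V/def2-TZVP and 46.3 kcal/mol at B3LYP-D3(BJ)/def2-SVP.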